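What does exchanging one group on one carbon do to the barrier of a ring closure, and what does it do to the two bonds that make the ring?

We start with the ethyl member, drawn with its atoms labelled: `CC[C:4](C(=O)OC)=[N+:7]=[N-:2].c1cc([C:3]#[CH:1])ccn1>>CC[C@@:4]1(C(=O)OC)[N:7]=[N:2][C:3](c2ccncc2)=[CH:1]1`. C4 carries an ester group and the ethyl group, and it is joined to N7, which is joined to N2. The alkyne `[CH:1]#[C:3]c1ccncc1` brings C1 and C3. C4-C1 forms and N2-C3 forms in the same step, and the product holds a ring of five atoms.

The methylsulfonyl member starts from `COC(=O)[C:4](=[N+:7]=[N-:2])S(C)(=O)=O` and meets the same alkyne. The ester group stays, and the methylsulfonyl group stands where the ethyl group stood. The change therefore sits directly on C4, an atom that gains a bond.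

The drawing settles nothing about energies, and three things have to be known. How high is the barrier in each member? Does C4-C1, the bond at the changed atom, look different at the transition state? And what of N2-C3, where N2 lies two bonds from C4?

A barrier needs a convention before it means anything. What follows is electronic energy at ωB97M-V/def2-TZVP on geometries from B3LYP-D3(BJ)/def2-SVP in the gas phase, with each barrier counted from the separated molecules, wherever nothing else is named. On that footing, from the methylsulfonyl member to the ethyl member the barrier in electronic energy above the separated molecules at ωB97M-V/def2-TZVP//B3LYP-D3(BJ)/def2-SVP in the gas phase goes down by 5.6 kcal/mol, from 21.5 kcal/mol to 15.9 kcal/mol.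

Energy alone leaves the structures open, and they are the next thing to inspect. The transition state is early in both members. Any talk of how far a bond has come needs a definition: by bond order is meant the Wiberg bond order in the IAO basis, at B3LYP-D3(BJ)/def2-SVP. Starting at the changed atom, the two members are about the same in the C4-C1 distance and the mean share of their change in bond order that the two forming bonds have made, all at the transition state. Turning to the other forming bond, N2-C3 at the transition state of the ethyl member, 2.40 Å, is longer than that bond at the transition state of the methylsulfonyl member, 2.34 Å.

How evenly do the two forming bonds change? The methylsulfonyl member has a synchronicity of 0.79 at the transition state of the methylsulfonyl member, and the ethyl member has a synchronicity of 0.74 at the transition state of the ethyl member.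

A sceptic also asks where the step ends. The reaction energy in electronic energy between the separate, relaxed molecules of the two sides at ωB97M-V/def2-TZVP//B3LYP-D3(BJ)/def2-SVP in the gas phase for the methylsulfonyl member, -48.5 kcal/mol, is higher than that for the ethyl member, -49.8 kcal/mol.

One comparison remains, with the method used for the geometries. The barrier in electronic energy above the separated molecules at B3LYP-D3(BJ)/def2-SVP in the gas phase for the methylsulfonyl member, 15.1 kcal/mol, is higher than that for the ethyl member, 12.3 kcal/mol.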